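Notes to self, starting at the reactant end of the path. There are two separate molecules here, `[CH:8]#[N+:6][O-:3]` and `[CH2:9]=[CH:2]C(=O)C(C)(C)C`, and nothing joins them yet.

Take the small one. C8 carries one hydrogen and is triple-bonded to N6. N6 carries the positive formal charge and is bonded to O3, which carries the negative one. That gives a linear chain of three heavy atoms as drawn, with carbon at one terminus and oxygen at the other.

Now the larger one. C2 and C9 are the two alkene carbons. C9 is the methylene end, with only hydrogens on it. C2 carries one hydrogen and the ketone carbonyl, and the far side of that carbonyl holds a tert-butyl group.

The whole change as drawn is `[CH:8]#[N+:6][O-:3].CC(C)(C)C(=O)[CH:2]=[CH2:9]>>CC(C)(C)C(=O)[C@H:2]1[O:3][N:6]=[CH:8][CH2:9]1`. Two new bonds are needed, C8-C9 and O3-C2, and they close a ring of five atoms: C2, O3, N6, C8, C9. The product is `CC(C)(C)C(=O)[C@@H:2]1[CH2:9][CH:8]=[N:6][O:3]1`. C9-C2 drops to a single bond. C8-N6 is triple on the left of the drawing and double on the right. The ketone and the tert-butyl group end up as a substituent on C2.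

The step drawn here, read from left to right, is a 1,3-dipolar cycloaddition of a nitrile oxide to an alkene.

What is open? Where on the path does the transition state lie, and how high is it? Do the two new bonds change together or one after the other? And how many stages does the path have?

Conventions for these notes: barriers are counted from the complex of the two partners; unless something else is named they are given in electronic energy, in the gas phase, at B3LYP-D3(BJ)/def2-SVP. Also, bond orders are Wiberg bond orders in the IAO basis and charges are IAO charges.

Where is the saddle point, then? The transition state comes at 28% of the stretch of the path in which the bonds change, and judged by how far the bond changes have come, the transition state is early. In the calculation the ketone carbonyl there is s-cis to the reacting C2-C9 double bond, with the reacting atoms in a ring of five atoms.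

The thing to look at there is the pair of new contacts, carbon to carbon and oxygen to carbon. At 28% of the stretch of the path in which the bonds change the electronic energy at B3LYP-D3(BJ)/def2-SVP in the gas phase is 11.4 kcal/mol above the complex of the two partners, with C8-C9 at 2.15 Å (bond order 0.32), O3-C2 at 2.49 Å (0.17).

How high is the climb? The calculation finds an 11.4 kcal/mol barrier in electronic energy above the complex of the two partners at B3LYP-D3(BJ)/def2-SVP in the gas phase. Beside it stands a 14.8 kcal/mol barrier in electronic energy above the complex of the two partners at ωB97M-V/def2-TZVP//B3LYP-D3(BJ)/def2-SVP in the gas phase.

Next, the sequence of the two new bonds. Along the path C8-C9 changes before O3-C2. C8-C9 reaches half of its change at 39% of the stretch of the path in which the bonds change, and O3-C2 reaches half of its change at 60% of that stretch.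

And the stages? The path runs in one stage.

Now go to the far side of the saddle point and check the same two contacts once more, close to the end of the stretch. At 99% of the stretch of the path in which the bonds change the electronic energy at B3LYP-D3(BJ)/def2-SVP in the gas phase is 30.5 kcal/mol below the complex of the two partners, with C8-C9 at 1.52 Å (bond order 0.99), O3-C2 at 1.62 Å (0.82). At 99% of that stretch the path is not yet at its end: the energy there lies 4.7 kcal/mol above the minimum at the product end of the path. Between the two minima there is a reaction energy in electronic energy between the minima at the two ends of the path at B3LYP-D3(BJ)/def2-SVP in the gas phase that comes to -35.2 kcal/mol. B3LYP-D3(BJ)/def2-SVP puts this step's reaction energy too high: on the same geometries ωB97M-V/def2-TZVP gives -42.9 kcal/mol.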